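How does this azide join the alkyne, and how high is the climb on the way?

Let us take it slowly and start at the reactant end of the path, with the two molecules as drawn. One of them is `[N-:7]=[N+:1]=[N:4]c1ccc([N+](=O)[O-])cc1`, a benzene ring that carries a nitro group and, on the carbon across the ring, a chain of three nitrogens. Read that chain from the ring outward. N4 is bonded to the ring, N1 stands in the middle with a formal positive charge, and N7 is the end atom with a formal negative charge. The partner is `[CH:6]#[C:9]C(C)=O`, a small molecule built around a triple bond, C9-C6. C9 carries the acetyl group, and C6 carries a hydrogen.

Drawn as one reaction, the two give `O=[N+]([O-])c1ccc([N:4]=[N+:1]=[N-:7])cc1.CC(=O)[C:9]#[CH:6]>>CC(=O)[c:9]1[n:4](-c2ccc([N+](=O)[O-])cc2)[n:1][n:7][cH:6]1`.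

As drawn, from left to right, this step is a 1,3-dipolar cycloaddition of an azide to an alkyne.

Now compare the two sides of the drawing. Two new bonds appear, each joining an end of the nitrogen chain to a carbon of the triple bond: N4-C9 forms, and N7-C6 forms. The product as drawn holds a five-membered ring. The acetyl group stands on C9 and the nitrophenyl group on N4, so these two groups stand on neighbouring ring atoms. N1 and N7 carry no substituent, and C6 keeps its hydrogen. The nitro group and the acetyl group look alike on both sides of the drawing.

Next, a word on conventions. Here the level is B3LYP-D3(BJ)/def2-SVP in the gas phase, energies are told in electronic energy and a barrier is measured from the complex of the two partners, save where something else is named. Charges are IAO charges and bond orders are Wiberg bond orders in the IAO basis.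

In the calculation, the path runs in one stage. Put your eye on the two pairs of atoms, N4 with C9 and N7 with C6. 25% of the way along the stretch of the path in which the bonds change, the electronic energy at B3LYP-D3(BJ)/def2-SVP in the gas phase lies 16.6 kcal/mol above the complex of the two partners; N4-C9 measures 2.31 Å (bond order 0.20), N7-C6 measures 2.14 Å (0.27).

Where does the transition state lie? 30% of the stretch of the path in which the bonds change lies before the transition state.

How high does it stand? The calculation gives a barrier that comes to 16.9 kcal/mol in electronic energy above the complex of the two partners at B3LYP-D3(BJ)/def2-SVP in the gas phase. Beside it stands a barrier that comes to 22.0 kcal/mol in electronic energy above the complex of the two partners at ωB97M-V/def2-TZVP//B3LYP-D3(BJ)/def2-SVP in the gas phase.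

How far have the forming bonds come at that point? Early or late is judged here by the bond orders: on average the two forming bonds have come 22% of their way at the transition state (early under 40%, late over 60%), which makes it early; the place on the way, in per cent of the stretch, is a second measure.

Now stay with N4-C9 and N7-C6, the two bonds that join the nitrogen chain to C9 and C6 in the new ring. 99% of the way along the stretch of the path in which the bonds change, the electronic energy at B3LYP-D3(BJ)/def2-SVP in the gas phase lies 49.7 kcal/mol below the complex of the two partners; N4-C9 measures 1.48 Å (bond order 1.13), N7-C6 measures 1.37 Å (1.32).

The point at 99% of that stretch is not the path's end: its energy stands 15.9 kcal/mol above the minimum at the product end of the path. The step carries a reaction energy that comes to -65.6 kcal/mol in electronic energy between the minima at the two ends of the path at B3LYP-D3(BJ)/def2-SVP in the gas phase.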